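I start with what is drawn. One molecule is `COc1ccc([C:2]#[N+:1][O-:7])cc1`. Its reacting end is a chain of three atoms: C2, N1, O7. C2 hangs on a benzene ring, and that ring carries a methoxy group at the position opposite C2. N1 bears a formal positive charge, O7 a formal negative one. C2 and N1 share a triple bond as drawn.

The other molecule is `C1[CH:3]=[CH:4]1`. It is a ring of three carbons. C3 and C4 share the double bond, each has one hydrogen, and a methylene group joins them.

Now the product, `COc1ccc([C:2]2=[N:1][O:7][C@H:4]3C[C@@H:3]23)cc1`. C2 is bonded to C3. O7 is bonded to C4. So two bonds form: C2-C3 forms and O7-C4 forms. A new ring of five atoms appears in the drawing, and it shares the C3-C4 edge with the small carbon ring, which stays intact. C2-N1 drops to a double bond. C3-C4 drops to a single bond. The formal charges on N1 and O7 are gone.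

At the transition state the reacting atoms form a ring of five atoms. I write down my questions. Where on the path does the transition state lie? How high is the barrier? How does each of the two new bonds stand at the points I visit? Does the path have any stop on the way?

I need conventions for the numbers. For bonding, bond orders are Wiberg bond orders in the IAO basis. For energy, energies are given in electronic energy at B3LYP-D3(BJ)/def2-SVP in the gas phase, unless something else is named, and a barrier is counted from the complex of the two partners.

I begin at the reactant end and look at the two gaps that must close, carbon to carbon and oxygen to carbon. The calculation finds that at 2% of the stretch of the path in which the bonds change the electronic energy at B3LYP-D3(BJ)/def2-SVP in the gas phase is 6.9 kcal/mol above the complex of the two partners, with C2-C3 at 2.55 Å (bond order 0.06), O7-C4 at 2.60 Å (0.06).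

Next I look for the top. On its position, the transition state comes at 24% of the stretch of the path in which the bonds change. Judged by how far the bond changes have come, the transition state is early. The height there comes out as a barrier in electronic energy above the complex of the two partners at B3LYP-D3(BJ)/def2-SVP in the gas phase that comes to 10.6 kcal/mol. A second treatment on the same geometry yields a barrier in electronic energy above the complex of the two partners at ωB97M-V/def2-TZVP//B3LYP-D3(BJ)/def2-SVP in the gas phase that comes to 13.3 kcal/mol.

Is there a stop on the way? In the computed profile the path has a single stage.

Now the pace of each new bond. For the carbon-carbon contact, C2-C3 reaches half of its change at 41% of the stretch of the path in which the bonds change. For the oxygen-carbon contact, O7-C4 reaches half of its change at 52% of that stretch.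

I move on toward the product end. What I want to see there is the energy relative to my zero, and the two new bonds in length and in bond order. The computed path shows that at 75% of the stretch of the path in which the bonds change the electronic energy at B3LYP-D3(BJ)/def2-SVP in the gas phase is 28.1 kcal/mol below the complex of the two partners, with C2-C3 at 1.64 Å (bond order 0.91), O7-C4 at 1.91 Å (0.70).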